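`F[B-:6](F)([CH2:3][CH:4]=[CH2:8])[N+:1](C1OCCO1)=[CH2:7]`

Nothing here is taken on trust, so begin with what the drawing itself shows. B6 carries two fluorines, the nitrogen N1 and an allyl group bound through its methylene carbon C3; the allyl chain runs on to C4, and the double bond stands between C4 and the terminal carbon C8. N1 is double-bonded to the methylene carbon C7 and also carries a five-membered ring with two oxygens, attached through the ring carbon that lies between those oxygens. B6 bears a formal minus charge and N1 a formal plus charge. The reaction as drawn is `F[B-:6](F)([CH2:3][CH:4]=[CH2:8])[N+:1](C1OCCO1)=[CH2:7]>>F[B:6](F)[N:1](C1OCCO1)[CH2:7][CH2:8][CH:4]=[CH2:3]`. The step drawn here, read from left to right, is a transfer of the allyl group from boron to the imine carbon within the adduct of an allylborane with an imine, over a ring of six, giving an aminoborane.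

Read the two sides against each other. C8-C7 forms and C3-B6 breaks. C4-C3 rises to a double bond, C8-C4 drops to a single bond, and N1-C7 drops to a single bond. On the right, the allyl group is bound through C8, so C3 is now the terminal carbon. The fluorines and the five-membered ring stay where they are, and the right-hand side shows no formal charge. A drawing gives no heights, though, and no distances.

Two conventions come in now. By bond order is meant the Wiberg bond order in the IAO basis, by charge the IAO charge. Energies are given in electronic energy at B3LYP-D3(BJ)/def2-SVP in the gas phase and a barrier is counted from the minimum at the reactant end of the path, unless something else is named.

How far apart do C8 and C7 stand partway up the climb, and how long is C3-B6 there? The point at 24% of the stretch of the path in which the bonds change has an electronic energy at B3LYP-D3(BJ)/def2-SVP in the gas phase of 3.1 kcal/mol above the minimum at the reactant end of the path, with 2.32 Å for C8-C7 (bond order 0.25), 1.71 Å for C3-B6 (0.73).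

Where does the transition state lie? 37% of the stretch of the path in which the bonds change lies before the transition state. And how far on is it by the bond orders of C8-C7 and C3-B6? The two forming and breaking bonds have made 32% of their change in bond order at the transition state, on average: by that measure (under 40% early, over 60% late) it is early; where it lies on the way, in per cent of the stretch, is another measure.

At the transition state the reacting atoms C3, C4, C8, C7, N1 and B6 form a ring of six atoms, in the shape of a chair. Along the path the bonds change in one stage.

How high is that transition state? The calculation finds a 3.9 kcal/mol barrier above the minimum at the reactant end of the path, in electronic energy at B3LYP-D3(BJ)/def2-SVP in the gas phase. Beside it stands a 6.9 kcal/mol barrier above the minimum at the reactant end of the path, in electronic energy at ωB97M-V/def2-TZVP//B3LYP-D3(BJ)/def2-SVP in the gas phase.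

Turn back to the two drawn bonds. How long are C8-C7 and C3-B6 once the path has passed the saddle? The point at 74% of the stretch of the path in which the bonds change has an electronic energy at B3LYP-D3(BJ)/def2-SVP in the gas phase of 11.9 kcal/mol below the minimum at the reactant end of the path, with 1.63 Å for C8-C7 (bond order 0.90), 2.11 Å for C3-B6 (0.24).

At 74% of that stretch the path is not yet at its end: the energy there lies 14.7 kcal/mol above the minimum at the product end of the path. The calculation gives a reaction energy of -26.6 kcal/mol between the minima at the two ends of the path, in electronic energy at B3LYP-D3(BJ)/def2-SVP in the gas phase.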